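On seeing `o1cc(c(c2c1cccc2)=O)/C=N/c1[c:6](cccc1)[O-:5].[CH3:9][Br:2]>>c1cccc2c1c(c(/C=N/c1[c:6](cccc1)[O:5][CH3:9])co2)=O.[Br-:2]` the forecaster thought of O5 attacking C9 from the back while bromide left from the opposite side.

What do the drawn structures fix? In the substrate O5 bears the negative charge and is bonded to the ring atom C6. The neighbouring ring carbon carries the imine nitrogen. In the bromomethane C9 is bonded to Br2. Between the two sides O5-C9 forms and C9-Br2 breaks.

The drawing shows an SN2 attack on an alkyl halide by an aryloxide.

How high should the barrier be? The forecaster reasoned that the charge on O5 would spread into the ring and through the imine nitrogen toward the ring ketone, but was mistaken about the ketone, which is cross-conjugated and cannot take up that charge by resonance. It reasoned that this spread would weaken O5 as a nucleophile and raise the barrier above that of a small hard oxide. The forecaster assumed that bromide would be a good leaving group. The forecaster expected the free energy correction to add slightly to the electronic barrier, because the transition state should be tighter.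

What should the two changing bonds look like at the transition state? The forecaster reasoned that a step releasing energy would have a somewhat early transition state. It expected the weak nucleophile to push that transition state closer to central. The forecaster expected C9-Br2 to be stretched beyond its normal length. It expected O5-C9 to stay clearly longer than in the product.

How high is the barrier in the calculation? The source of both geometries and energies is a neural network potential named OrbMol v2. Here, gas-phase free energy (298 K and 1 atm, low modes treated after Grimme) is meant, counted from the two partners' complex, if nothing else is said. The calculation arrives at a barrier of 11.0 kcal/mol. The blind forecast of 14.0 kcal/mol for the barrier turned out 3.0 kcal/mol too high. A single initial conformer underlies the barrier.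

Which way has charge gone between the two partners? GFN2-xTB gave charges and Wiberg bond orders. The substrate has given up charge at the saddle point, and the bromomethane has taken up charge at the transition state.

What do the bond orders say of the saddle point? The structure there has O5-C9 with a bond order of 0.32 at the transition state, alongside C9-Br2 with a bond order of 0.58. The link from the ring to the oxygen appears as C6-O5 with a bond order of 1.35.

Now the forming bond. The product shows O5-C9 at 1.44 Å at the path's product end, and the saddle point shows O5-C9 at 2.04 Å at the transition state. The guess of 2.00 Å for O5-C9 proved 0.04 Å too short.

What of the breaking bond? The reactant shows C9-Br2 measuring 1.97 Å at the path's reactant end, and the saddle point shows a C9-Br2 distance of 2.34 Å at the transition state. The guess of 2.29 Å for C9-Br2 ended up 0.05 Å too short. The potential was trained to match ωB97M-V/def2-TZVPD.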